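How much does the barrier of this hydrogen shift depend on the level of theory I choose?

Let us begin with the structures, `[CH2:11]=[CH:10]/[C:1](=[CH:3]\[CH:2]=[CH:4]/[CH3:9])C(F)(F)F` going over to `[CH2:9]=[CH:4]/[CH:2]=[CH:3]\[C:1](=[CH:10]/[CH3:11])C(F)(F)F`. The trifluoromethyl group sits on C1, and C1 is bonded to C10 and doubly bonded to C3. At one end of the open chain stands the methyl group C9, attached to C4 and carrying H9. At the other end stands C11, a methylene end attached to C10. Between them, the seven carbons run in the sequence C9, C4, C2, C3, C1, C10, C11.

Now read the change along that chain. H9 passes from C9 to C11, so H9-C9 breaks and H9-C11 forms. C9-C4, C2-C3 and C1-C10 each rise to a double bond, while C4-C2, C3-C1 and C10-C11 each drop to a single bond. The trifluoromethyl group stays on C1 throughout.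

The saddle point and the minima on both sides were optimised at B3LYP-D3(BJ)/def2-SVP, and every other level here is a single point on those structures. How high is the barrier at the geometry's own level? What do the other levels give, and how large is each shift?

Unless something else is named, an energy here is an electronic energy at B3LYP-D3(BJ)/def2-SVP in the gas phase, and a barrier is counted from the reactant at its lowest located minimum. For the geometry's own level, the calculation arrives at a barrier in electronic energy above the reactant at its lowest located minimum at B3LYP-D3(BJ)/def2-SVP in the gas phase that comes to 22.2 kcal/mol. The level that changes only the basis set yields a barrier in electronic energy above the reactant at its lowest located minimum at B3LYP-D3(BJ)/6-31G(d)//B3LYP-D3(BJ)/def2-SVP in the gas phase that comes to 23.2 kcal/mol.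

The three remaining levels carry other functionals and other basis sets. The first of these yields a barrier in electronic energy above the reactant at its lowest located minimum at PBE0-D3(BJ)/def2-TZVP//B3LYP-D3(BJ)/def2-SVP in the gas phase that comes to 21.7 kcal/mol. Next comes a barrier in electronic energy above the reactant at its lowest located minimum at ωB97M-V/def2-TZVP//B3LYP-D3(BJ)/def2-SVP in the gas phase that comes to 27.8 kcal/mol. The last of them has a barrier in electronic energy above the reactant at its lowest located minimum at ωB97X-D/6-311+G(d,p)//B3LYP-D3(BJ)/def2-SVP in the gas phase that comes to 24.9 kcal/mol.

Now the two ends of the step, taken in the same order. The geometry's own level has a 1.2 kcal/mol reaction energy in electronic energy between the separate, relaxed molecules of the two sides at B3LYP-D3(BJ)/def2-SVP in the gas phase. The other basis set yields a 0.9 kcal/mol reaction energy in electronic energy between the separate, relaxed molecules of the two sides at B3LYP-D3(BJ)/6-31G(d)//B3LYP-D3(BJ)/def2-SVP in the gas phase. Next comes a 0.6 kcal/mol reaction energy in electronic energy between the separate, relaxed molecules of the two sides at PBE0-D3(BJ)/def2-TZVP//B3LYP-D3(BJ)/def2-SVP in the gas phase. Then there is a -0.8 kcal/mol reaction energy in electronic energy between the separate, relaxed molecules of the two sides at ωB97M-V/def2-TZVP//B3LYP-D3(BJ)/def2-SVP in the gas phase, and the last level has a -1.1 kcal/mol reaction energy in electronic energy between the separate, relaxed molecules of the two sides at ωB97X-D/6-311+G(d,p)//B3LYP-D3(BJ)/def2-SVP in the gas phase.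

That leaves your question itself: how large is each shift in the barrier? For the other basis set, going from B3LYP-D3(BJ)/def2-SVP to B3LYP-D3(BJ)/6-31G(d)//B3LYP-D3(BJ)/def2-SVP, in electronic energy in the gas phase, raises the barrier, counted from the reactant at its lowest located minimum, by 1.1 kcal/mol. Turning to the other functionals, going from B3LYP-D3(BJ)/def2-SVP to PBE0-D3(BJ)/def2-TZVP//B3LYP-D3(BJ)/def2-SVP, in electronic energy in the gas phase, moves the barrier, counted from the reactant at its lowest located minimum, by 0.5 kcal/mol, which counts as about the same. Next, going from B3LYP-D3(BJ)/def2-SVP to ωB97M-V/def2-TZVP//B3LYP-D3(BJ)/def2-SVP, in electronic energy in the gas phase, raises the barrier, counted from the reactant at its lowest located minimum, by 5.6 kcal/mol. Finally, going from B3LYP-D3(BJ)/def2-SVP to ωB97X-D/6-311+G(d,p)//B3LYP-D3(BJ)/def2-SVP, in electronic energy in the gas phase, raises the barrier, counted from the reactant at its lowest located minimum, by 2.7 kcal/mol.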